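`C/[C:2](=[CH:6]/[C:5](c1ccc(C#N)cc1)=[O:3])[O:7][CH:8]=O`

Read the drawing from the formyl group outward. Its carbon, C8, carries one hydrogen and a carbonyl oxygen, and it is bonded to O7. O7 sits on C2, which also carries a methyl group and has a double bond to C6. C6 bears one hydrogen and is joined to C5. C5 is a ketone carbon: it holds the carbonyl oxygen O3 and a benzene ring with a cyano group para to C5. The starting material, `C/[C:2](=[CH:6]/[C:5](c1ccc(C#N)cc1)=[O:3])[O:7][CH:8]=O`, therefore contains a chain of five atoms, O3, C5, C6, C2 and O7, with the formyl group on the O7 end and a bare carbonyl oxygen on the O3 end.

The reaction carries the formyl group from one end of that chain to the other: the O3-C8 bond forms and the O7-C8 bond breaks. C8 keeps its hydrogen and its carbonyl oxygen. Along the chain the double bonds change places: O3-C5 drops to a single bond, C5-C6 rises to a double bond, C6-C2 drops to a single bond and C2-O7 rises to a double bond.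

The product is `C[C:2](/[CH:6]=[C:5](/c1ccc(C#N)cc1)[O:3][CH:8]=O)=[O:7]`. The methyl group is still on C2, which is now a ketone carbon with O7 as its carbonyl oxygen. The cyano-bearing ring is still on C5, which is now an alkene carbon carrying O3, and O3 carries the formyl group. C6 keeps its hydrogen and stands between C2 and C5. The two oxygen functions have traded places: the ketone now stands beside the methyl group, and the formylated oxygen stands on the carbon that holds the ring.

For this reaction's class there is a card, counted over 35 reactions that we computed ourselves; as drawn, each is a 1,5-shift of an acyl group between the two oxygens of an enol ester of a 1,3-dicarbonyl compound, and each has a path that joins its two ends; all of them start from an enol formate, acetate or other ester formed at the acetyl group of a 1,3-diketone, or an enol acetate formed at the formyl group of a 3-oxoaldehyde, and have 14 to 23 non-hydrogen atoms in all; the card was counted without this reaction, of which the same holds. At ωB97M-V/def2-TZVP//B3LYP-D3(BJ)/def2-SVP in the gas phase, all energies are electronic; a barrier counts from the minimum at the reactant end of the path. From 12.4 kcal/mol to 16.6 kcal/mol run the middle eight tenths of the card's barriers; their median, 14.5 kcal/mol, is what the card estimates for this reaction. Tried on its own members, each left out in turn, the median of the others misses the calculated barrier by 1.1 kcal/mol on the mean; 77% of these estimates lie within two kcal/mol. For this reaction the calculation gives a barrier of 11.9 kcal/mol. Against the card's middle eight tenths this barrier lies under the span's lower end. At 2.6 kcal/mol too high, the estimate's miss is larger than the card's mean error of 1.1 kcal/mol. At the saddle point, O3-C8: between 1.67 Å and 1.78 Å in eight of ten of the card's reactions, 1.75 Å in their median, which is the estimate, 1.68 Å in the calculation, 0.07 Å apart; O7-C8: between 1.68 Å and 1.80 Å in eight of ten of the card's reactions, 1.76 Å in their median, which is the estimate, 1.69 Å in the calculation, 0.07 Å apart. By how far its bonds have changed, this is a central transition state.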